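The question is what the barrier of this step amounts to, and how its value depends on the kind of energy and the level of theory quoted.

As drawn in `C/[C:3](c1c(F)c(F)c(F)c(F)c1F)=[S+:7]\[O-:2].N#C[C:4]#[C:9]C#N>>C[C@@:3]1(c2c(F)c(F)c(F)c(F)c2F)[S:7][O:2][C:9](C#N)=[C:4]1C#N`, C3 bears a methyl group and a pentafluorophenyl ring and is double-bonded to S7. S7 carries a positive formal charge and O2 a negative one. C4 and C9 are the two triple-bonded carbons, and each bears a cyano group. Two bonds form, C3-C4 and O2-C9, and the product holds a five-membered ring of C3, S7, O2, C9 and C4. C3-S7 drops to a single bond, and C4-C9 drops to a double bond. As drawn, from left to right, this step is a 1,3-dipolar cycloaddition of a sulfine (a thiocarbonyl oxide) to an alkyne.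

The forecaster reasoned that the two cyano groups made the alkyne a very reactive partner. It also reasoned that the pentafluorophenyl ring pulled density out of the dipole. The aryl ring would have to twist out of conjugation as C3 became tetrahedral. The forecaster concluded that the barrier would lie somewhat above that of a small electron-rich dipole with this alkyne. For the energy of the whole step, it reasoned that strong new single bonds would replace the weak carbon-sulfur pi bond and one alkyne pi bond. The cost of the new ring and the lost aryl conjugation should offset part of that gain. The forecaster judged that the step would still be clearly downhill.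

The level is ωB97M-V/def2-TZVP//B3LYP-D3(BJ)/def2-SVP in the gas phase and the energies are given in electronic energy, unless something else is named; a barrier is counted from the separated molecules. The calculation places the saddle point at a barrier in electronic energy above the separated molecules at ωB97M-V/def2-TZVP//B3LYP-D3(BJ)/def2-SVP in the gas phase that comes to 18.1 kcal/mol. For the height of the climb, the blind forecast of 16.0 kcal/mol for the barrier in electronic energy above the separated molecules at ωB97M-V/def2-TZVP//B3LYP-D3(BJ)/def2-SVP in the gas phase lies 2.1 kcal/mol under the calculated value.

The series of energies begins with the vibrations at their zero point, which bring a barrier in electronic energy with zero-point energy above the separated molecules at ωB97M-V/def2-TZVP//B3LYP-D3(BJ)/def2-SVP in the gas phase that comes to 18.8 kcal/mol. The next kind of energy shows a barrier in enthalpy above the separated molecules at ωB97M-V/def2-TZVP//B3LYP-D3(BJ)/def2-SVP in the gas phase that comes to 18.1 kcal/mol. The free energy of activation is the Gibbs energy of the saddle point minus that of the separated reactants in their standard state. This quantity comes out as a barrier in free energy (harmonic, 1 atm) above the separated molecules at ωB97M-V/def2-TZVP//B3LYP-D3(BJ)/def2-SVP in the gas phase that comes to 30.8 kcal/mol. The treatment of the low modes leads to a barrier in free energy (low modes after Grimme, 1 atm) above the separated molecules at ωB97M-V/def2-TZVP//B3LYP-D3(BJ)/def2-SVP in the gas phase that comes to 31.5 kcal/mol. The standard state leads instead to a barrier in free energy (harmonic, 1 M) above the separated molecules at ωB97M-V/def2-TZVP//B3LYP-D3(BJ)/def2-SVP in the gas phase that comes to 28.9 kcal/mol. With both changes the calculation reaches a barrier in free energy (low modes after Grimme, 1 M) above the separated molecules at ωB97M-V/def2-TZVP//B3LYP-D3(BJ)/def2-SVP in the gas phase that comes to 29.6 kcal/mol.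

The same geometries can then be scored with other methods. The barrier in electronic energy above the separated molecules in the gas phase, always with the saddle point and the minima on both sides as optimised at B3LYP-D3(BJ)/def2-SVP, comes to 8.8 kcal/mol at B3LYP-D3(BJ)/def2-SVP, 8.7 kcal/mol at B3LYP-D3(BJ)/6-31G(d), 13.3 kcal/mol at M06-2X/6-311+G(d,p), 22.2 kcal/mol at ωB97X-D/def2-TZVP and 18.1 kcal/mol at ωB97M-V/def2-TZVP. Within one functional, going from B3LYP-D3(BJ)/def2-SVP to B3LYP-D3(BJ)/6-31G(d)//B3LYP-D3(BJ)/def2-SVP, in electronic energy in the gas phase, moves the barrier, counted from the separated molecules, by 0.1 kcal/mol, which counts as about the same. Turning to another functional, going from B3LYP-D3(BJ)/def2-SVP to M06-2X/6-311+G(d,p)//B3LYP-D3(BJ)/def2-SVP, in electronic energy in the gas phase, raises the barrier, counted from the separated molecules, by 4.5 kcal/mol. As a third contrast, going from B3LYP-D3(BJ)/def2-SVP to ωB97X-D/def2-TZVP//B3LYP-D3(BJ)/def2-SVP, in electronic energy in the gas phase, raises the barrier, counted from the separated molecules, by 13.4 kcal/mol.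

What remains is where the step leads. The step shows a -41.9 kcal/mol reaction energy in electronic energy between the minima at the two ends of the path at ωB97M-V/def2-TZVP//B3LYP-D3(BJ)/def2-SVP in the gas phase. The path has a -43.8 kcal/mol reaction energy in electronic energy between the minima at the two ends of the path at B3LYP-D3(BJ)/def2-SVP in the gas phase. The molecules have a -48.0 kcal/mol reaction energy in electronic energy between the separate, relaxed molecules of the two sides at ωB97M-V/def2-TZVP//B3LYP-D3(BJ)/def2-SVP in the gas phase. The blind forecast of -42.0 kcal/mol for the reaction energy in electronic energy between the separate, relaxed molecules of the two sides at ωB97M-V/def2-TZVP//B3LYP-D3(BJ)/def2-SVP in the gas phase lies 6.0 kcal/mol over the calculated value.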